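The drawing comes first: `CC[C:9]#[N+:2][CH-:5]/[C:7](C)=[N:1]/c1cc(F)cc(F)c1>>CC[c:9]1[n:2][cH:5][c:7](C)[n:1]1-c1cc(F)cc(F)c1`. An ethyl group sits on C9, which is drawn triply bonded to N2. N2 carries the formal positive charge, and C5, next to it, carries the formal negative charge and one hydrogen. C7 bears a methyl group and is drawn doubly bonded to N1, and N1 carries a phenyl ring with two fluorine atoms. One bond is drawn as forming, C9-N1, and the chain C9, N2, C5, C7, N1 closes into a ring of five atoms. The step drawn here, read from left to right, is a ring closure of a C-imidoyl nitrile ylide to an imidazole.

A sceptic wants three things settled before trusting any single figure. Is there a barrier at all between the open chain and the ring? How much energy separates the two ends? And how much of each figure belongs to the level that produced it?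

The saddle point and the minima on both sides were optimised at B3LYP-D3(BJ)/def2-SVP, and every other level here is a single point on those structures. To fix the terms, unless something else is named, barriers are counted from the reactant at its lowest located minimum and given in electronic energy, in the gas phase, at B3LYP-D3(BJ)/def2-SVP. The calculation finds a barrier of 1.1 kcal/mol above the reactant at its lowest located minimum, in electronic energy at B3LYP-D3(BJ)/def2-SVP in the gas phase. The two ends of the step are separated by a reaction energy of -53.9 kcal/mol between the reactant and the product, each at its lowest located minimum, in electronic energy at B3LYP-D3(BJ)/def2-SVP in the gas phase.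

Now the third question, one change at a time. Keep the basis set of the geometry's level and take away the dispersion correction: what stands then? On those geometries the calculation yields a barrier of 2.4 kcal/mol above the reactant at its lowest located minimum, in electronic energy at B3LYP/def2-SVP//B3LYP-D3(BJ)/def2-SVP in the gas phase. Set against B3LYP-D3(BJ)/def2-SVP, B3LYP/def2-SVP//B3LYP-D3(BJ)/def2-SVP raises the barrier, counted from the reactant at its lowest located minimum, by 1.3 kcal/mol; both barriers are in electronic energy in the gas phase. The two ends now stand apart by a reaction energy of -50.8 kcal/mol between the reactant and the product, each at its lowest located minimum, in electronic energy at B3LYP/def2-SVP//B3LYP-D3(BJ)/def2-SVP in the gas phase.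

With the dispersion correction back in place, is the figure tied to one basis set? Two others have to be tried. The first of them brings a barrier of 1.0 kcal/mol above the reactant at its lowest located minimum, in electronic energy at B3LYP-D3(BJ)/6-31G(d)//B3LYP-D3(BJ)/def2-SVP in the gas phase. Set against B3LYP-D3(BJ)/def2-SVP, B3LYP-D3(BJ)/6-31G(d)//B3LYP-D3(BJ)/def2-SVP moves the barrier, counted from the reactant at its lowest located minimum, by 0.1 kcal/mol: the two values count as about the same; both barriers are in electronic energy in the gas phase. For the whole step it brings a reaction energy of -54.6 kcal/mol between the reactant and the product, each at its lowest located minimum, in electronic energy at B3LYP-D3(BJ)/6-31G(d)//B3LYP-D3(BJ)/def2-SVP in the gas phase. The second brings a barrier of 1.4 kcal/mol above the reactant at its lowest located minimum, in electronic energy at B3LYP-D3(BJ)/def2-TZVP//B3LYP-D3(BJ)/def2-SVP in the gas phase. Set against B3LYP-D3(BJ)/def2-SVP, B3LYP-D3(BJ)/def2-TZVP//B3LYP-D3(BJ)/def2-SVP moves the barrier, counted from the reactant at its lowest located minimum, by 0.3 kcal/mol: the two values count as about the same; both barriers are in electronic energy in the gas phase. Its figure for the whole step is a reaction energy of -51.2 kcal/mol between the reactant and the product, each at its lowest located minimum, in electronic energy at B3LYP-D3(BJ)/def2-TZVP//B3LYP-D3(BJ)/def2-SVP in the gas phase.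

One check remains open: what does a different functional give on that same basis set? On the same geometries the calculation returns a barrier of 0.7 kcal/mol above the reactant at its lowest located minimum, in electronic energy at ωB97M-V/def2-TZVP//B3LYP-D3(BJ)/def2-SVP in the gas phase. For the two ends it returns a reaction energy of -61.2 kcal/mol between the reactant and the product, each at its lowest located minimum, in electronic energy at ωB97M-V/def2-TZVP//B3LYP-D3(BJ)/def2-SVP in the gas phase. Set against B3LYP-D3(BJ)/def2-SVP, ωB97M-V/def2-TZVP//B3LYP-D3(BJ)/def2-SVP moves the barrier, counted from the reactant at its lowest located minimum, by 0.4 kcal/mol: the two values count as about the same; both barriers are in electronic energy in the gas phase.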